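`C=[C:1]([O:3]C)[CH:8]=[C:4]=[NH:5]`

On C1 sit a methoxy group, attached through O3, and a methylene end joined by a double bond. Next to C1 stands C8, which bears one hydrogen, and next to C8 stands C4, the carbon that carries N5 with its one hydrogen. The step is drawn as `C=[C:1]([O:3]C)[CH:8]=[C:4]=[NH:5]>>[H]/[N:5]=[C:4](/[O:3]C)[CH:8]=[C:1]=C`. What changes in this step is this: a carbon-oxygen bond forms, a carbon-oxygen bond breaks, a carbon-carbon single bond becomes a double bond and a carbon-carbon double bond becomes a single bond; the class of this step holds steps that start from one molecule, taken from two public data sets and computed anew, that share one pattern of such changes with it. Of a structure only the changing bonds, and which of them have an atom in common, decide on membership; 10 non-hydrogen atoms is the largest member's size. The reactant, `C=[C:1]([CH:8]=[C:4]=[NH:5])[O:3]C`, is an open-chain ketenimine: C8 and C4 share a double bond, C4 and N5 share another, and C1 is tied to C8 by a single bond. C4 carries no oxygen in this drawing, and O3 is bonded to C1 and to its methyl group. In this one step the C1-O3 bond breaks and the new O3-C4 bond forms. C8-C4 drops to a single bond, and C1-C8 rises to a double bond. At the saddle point four of the five labelled atoms, C1, O3, C4 and C8, form a ring, and N5 lies outside it. The product, `[H]/[N:5]=[C:4](\[CH:8]=[C:1]=C)[O:3]C`, is an allene: the new double bond at C1-C8 stands beside the double bond to the methylene end, and C4 now bears the methoxy group, N5 and C8. The two barriers told here count from the minimum at the reactant end of the path; in this class one molecule passes through the saddle point; all at B3LYP-D3(BJ)/def2-SVP in the gas phase, the geometries and harmonic frequencies too. The energy that vibrations keep at absolute zero, the zero-point energy, differs between starting point and saddle point: that difference is added to the electronic barrier. This step has an electronic barrier of 47.2 kcal/mol; with zero-point energy it stands at 45.7 kcal/mol: a correction of -1.5 kcal/mol. Counted over 284 of the class's steps, the correction has a median of -2.5 kcal/mol; the middle four fifths reach from -3.2 kcal/mol to -1.6 kcal/mol; the step told here lies over that range. With only the electronic barrier of a further step in hand: take off 2.5 kcal/mol, keep 0.9 kcal/mol as margin; at least four of five counted steps lay inside. The rule's answer for this step is 44.7 kcal/mol, the calculated barrier 45.7 kcal/mol; they part by 1.0 kcal/mol: outside the margin.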